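Bonds to account for in `C[C:7](C)=[O+:4][O-:9].CCCC[NH2:6]>>CCCC[NH:6][C:7](C)(C)[O:4][OH:9]`: C7-N6 forms, O9-H6 forms, N6-H6 breaks. The step drawn here, read from left to right, is an addition of an N-H bond across a carbonyl oxide.

Start with the left side. In the carbonyl oxide, C7 carries two methyl groups and a double bond to O4. O4 bears the formal plus charge, and O9, joined to O4, bears the formal minus charge. The amine on that side is a butyl chain ending in N6, which holds two hydrogens, H6 being one of them.

Now the right side. N6 keeps the butyl chain and one hydrogen and has C7 as a new neighbour. C7 is now bonded to four atoms: two methyl carbons, N6 and O4. C7-O4 drops to a single bond. O4 stays joined to O9, O9 now ends in H6, and neither formal charge remains. N6 and O9 stand in two separate molecules on the left; on the right they are linked through C7 and O4. So two bonds form and one breaks, and H6 has to travel from N6 to O9.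

Conventions for my later self: unless the sentence names something else, read every energy as electronic energy at B3LYP-D3(BJ)/def2-SVP in the gas phase and every barrier as measured from the complex of the two partners. Also, charges are IAO charges and bond orders are Wiberg bond orders in the IAO basis.

The path runs in two stages through a single transition state, with no minimum between them. Where does the transition state lie? The transition state comes at 24% of the stretch of the path in which the bonds change. How high is it? The climb comes out as a barrier of 4.6 kcal/mol at B3LYP-D3(BJ)/def2-SVP in the gas phase, in electronic energy, above the complex of the two partners. Right beside it stands a barrier of 3.7 kcal/mol at ωB97M-V/def2-TZVP//B3LYP-D3(BJ)/def2-SVP in the gas phase, in electronic energy, above the complex of the two partners. How far have the bond changes come at that saddle point? Judged by how far the bond changes have come at the transition state, 14% on average (under 40% early, over 60% late), the transition state is early; the per cent of the stretch says where it lies on the way, which is another measure. Which of the two new bonds has come further there? At the transition state, C7-N6 is further along than O9-H6. And how do C7-N6 and N6-H6 compare at that same structure? C7-N6 is further along than N6-H6 at the transition state.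

Now the three bonds at N6 and O9: once 50% of the stretch of the path in which the bonds change lies behind, the electronic energy at B3LYP-D3(BJ)/def2-SVP in the gas phase has come to 2.6 kcal/mol above the complex of the two partners; C7-N6 measures 1.87 Å (bond order 0.56), O9-H6 measures 1.66 Å (0.18), N6-H6 measures 1.09 Å (0.72). Do the bonds change together or one after the other? Along the path C7-N6 changes before N6-H6, and along the path O9-H6 and N6-H6 change together.

Then back to H6, between N6 and O9: once 98% of the stretch of the path in which the bonds change lies behind, the electronic energy at B3LYP-D3(BJ)/def2-SVP in the gas phase has come to 25.9 kcal/mol below the complex of the two partners; C7-N6 measures 1.49 Å (bond order 0.98), O9-H6 measures 0.99 Å (0.74), N6-H6 measures 1.77 Å (0.13). From the point at 98% of that stretch the energy has 4.0 kcal/mol yet to fall to the minimum at the product end of the path. The calculation gives a reaction energy of -29.9 kcal/mol at B3LYP-D3(BJ)/def2-SVP in the gas phase, in electronic energy, between the minima at the two ends of the path.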